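`[H]/N=[CH:4]\[C:6](=N/[H])[C:3](=[O:8])[NH:5]C`

Bonds to make and break, by label: N5-C4, C6-C4 and N5-C3, in `[H]/N=[CH:4]\[C:6](=N/[H])[C:3](=[O:8])[NH:5]C>>[H]/N=[CH:4]\[NH:5]C.N=[C:6]=[C:3]=[O:8]`. Sorted by what happens to the bonds, this step stands with steps that start from one molecule, from two public data sets, recomputed at one level, in which likewise a carbon-nitrogen bond forms, a carbon-carbon bond breaks, a carbon-nitrogen bond breaks and a carbon-carbon single bond becomes a double bond. Membership goes by the changing bonds and by which of them share an atom, not by what else the molecule bears; the largest member has 10 non-hydrogen atoms.

The reactant is an open chain with C4, C6 and C3 in a row. C4 is an imine carbon: it bears one hydrogen and a double bond to a nitrogen that carries its own hydrogen. C6 is an imine carbon too, with a double bond to a second such nitrogen, and it holds C4 on one side and C3 on the other. C3 is the amide carbon, doubly bonded to O8 and singly bonded to N5. N5 bears one hydrogen and a methyl group. In the step, N5-C4 forms, C6-C4 breaks, N5-C3 breaks, and C3-C6 rises to a double bond. Of the two product molecules, one is an amidine, where C4 now bears N5 in place of C6. The other is an iminoketene, with nitrogen, C6, C3 and O8 in one chain of double bonds; C6 now has two neighbours, C3 and its nitrogen, and C3 has C6 and O8. At the saddle point four of the five labelled atoms form a ring; the fifth lies outside it.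

In this class one molecule passes through the saddle point; level, geometries and harmonic frequencies: B3LYP-D3(BJ)/def2-SVP, gas phase; both barriers count from the minimum at the reactant end of the path. Vibrations keep half a quantum each even at absolute zero: the zero-point energy; its change on the way to the saddle point goes into the barrier. For this step the calculation gives 82.8 kcal/mol in electronic energy and 80.1 kcal/mol with zero-point energy: its correction is -2.7 kcal/mol. Four in five of 387 counted steps of the class show a correction from -3.4 kcal/mol to -1.6 kcal/mol, median -2.6 kcal/mol; this step's correction lies inside that range. With 2.6 kcal/mol taken off, the electronic barrier met the barrier with zero-point energy within 1.0 kcal/mol in at least four of five counted steps; the same serves for a further step of the class. Checked on this step itself: 80.2 kcal/mol from the rule, 80.1 kcal/mol from the calculation, a distance of 0.1 kcal/mol, inside the margin.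

How often such an estimate holds was counted on some computed cases of the class; for further cases it may hold less often.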